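A: Start from the drawing, `c1cncc([C:4]2=[CH:1][CH:8]=[CH:9]C[CH2:2]2)c1`. The pyridyl group sits on C4. C4 is bonded to C1 on one side and to C2, which carries H2, on the other.
B: And the double bonds?
A: C4-C1 and C8-C9 are drawn double, with C1-C8 single between them. C9 is the other end of that diene.
B: What has to change to reach `c1cncc([C:4]2=[CH:2]C[CH2:9][CH:8]=[CH:1]2)c1`?
A: H2-C2 breaks and H2-C9 forms. C2-C4 rises to a double bond, and C1-C8 rises to a double bond. C4-C1 drops to a single bond, and C8-C9 drops to a single bond. The pyridyl group stays on C4.
B: What would one expect for the climb?
A: The forecaster reasoned that the hydrogen would have a long way to span across the ring. It reasoned that the ring should not flatten its five reacting carbons easily, so the unsubstituted ring was thought to be demanding. The forecaster mistakenly argued that the pyridyl group on C4 would spread radical-like character, which in this pentadienyl unit belongs to C2, C1 and C9 rather than C4, and concluded that the group should take a little off that value.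
B: And for the energy balance of the two sides?
A: The forecaster thought the pyridyl group would extend the diene linearly in the reactant, while in the product it expected only cross-conjugation with the second double bond. The reactant should then be slightly the more stable side.
B: Fix the convention.
A: Here it is: unless something else is named, an energy here is an electronic energy at ωB97M-V/def2-TZVP on geometries from B3LYP-D3(BJ)/def2-SVP in the gas phase, and a barrier is counted from the reactant at its lowest located minimum. The saddle point stands at a barrier of 45.3 kcal/mol in electronic energy above the reactant at its lowest located minimum at ωB97M-V/def2-TZVP//B3LYP-D3(BJ)/def2-SVP in the gas phase.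
B: Against the estimate?
A: The blind forecast of 36.0 kcal/mol for the barrier in electronic energy above the reactant at its lowest located minimum at ωB97M-V/def2-TZVP//B3LYP-D3(BJ)/def2-SVP in the gas phase was 9.3 kcal/mol too low.
B: Now the two sides.
A: On the reaction energy, the blind forecast of 1.5 kcal/mol for the reaction energy in electronic energy between the separate, relaxed molecules of the two sides at ωB97M-V/def2-TZVP//B3LYP-D3(BJ)/def2-SVP in the gas phase was 0.9 kcal/mol too high, which counts as a hit.
B: Does the starting point of the count matter?
A: Counted from the path's own end, the calculation gives a barrier of 45.2 kcal/mol in electronic energy above the minimum at the reactant end of the path at ωB97M-V/def2-TZVP//B3LYP-D3(BJ)/def2-SVP in the gas phase.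
B: Now walk through the kinds of energy.
A: As the opening move, going from electronic energy to electronic energy with zero-point energy at B3LYP-D3(BJ)/def2-SVP in the gas phase lowers the barrier, counted from the reactant at its lowest located minimum, by 3.5 kcal/mol. Next, going from electronic energy to enthalpy at B3LYP-D3(BJ)/def2-SVP in the gas phase lowers the barrier, counted from the reactant at its lowest located minimum, by 3.8 kcal/mol. With entropy included, going from electronic energy to free energy (harmonic, 1 atm) at B3LYP-D3(BJ)/def2-SVP in the gas phase lowers the barrier, counted from the reactant at its lowest located minimum, by 3.2 kcal/mol.
B: What is the treatment of low modes after Grimme?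
A: Each vibration's entropy is placed between that of a harmonic oscillator and that of a free rotor, closer to the rotor the softer the vibration, while zero-point energy and enthalpy stay harmonic.
B: And with that treatment, at the molar standard state?
A: The same saddle point then has a barrier of 42.1 kcal/mol in free energy (low modes after Grimme, 1 M) above the reactant at its lowest located minimum at ωB97M-V/def2-TZVP//B3LYP-D3(BJ)/def2-SVP in the gas phase.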